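Start with the groups around the reacting atoms in the drawing: `C[Si](C)(C)/[C:10](=[CH:2]/[CH-:9][N+:1](C)=[CH2:6])[CH3:5]>>C[Si](C)(C)[C:10](/[CH:2]=[CH:9]\[N:1](C)[CH3:6])=[CH2:5]`. C10 carries a trimethylsilyl group and the methyl carbon C5, and C5 holds H5. C10 is double-bonded to C2, C2 is joined to C9, and C9 is joined to N1. N1 bears the formal positive charge and C9 the formal negative charge. N1 also carries a methyl group, and its double bond goes to the methylene carbon C6.

The step drawn here, read from left to right, is a [1,6] shift of hydrogen from a methyl group, cis to the dipole on the far carbon of the vinyl group, to the methylene end of a vinyl azomethine ylide, giving an N-methyl-1-aminodiene.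

As drawn, H5-C5 breaks and H5-C6 forms. The double bonds move in the same step. C5-C10 rises to a double bond, and C2-C9 rises to a double bond. C10-C2 drops to a single bond, and N1-C6 drops to a single bond. The product has no formal charges on N1 and C9.

By bond order is meant the Wiberg bond order in the IAO basis, by charge the IAO charge, at B3LYP-D3(BJ)/def2-SVP.

That leaves a few plain questions for anyone planning around this step. How long are the two bonds to H5 at the saddle point? Has one of them come further than the other? Where does the saddle point stand between the two ends? What charge does H5 carry on its way across? How high is the climb, and where does the step end?

The optimised saddle point has a single imaginary frequency of 930i cm-1, and it shows H5-C6 at 1.50 Å and H5-C5 at 1.28 Å at the transition state. For scale, the two ends of the path have an H5-C5 distance of 1.12 Å at the reactant end of the path and an H5-C6 distance of 1.11 Å at the product end of the path.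

In bond order, the saddle point has H5-C5 with a bond order of 0.57 at the transition state and H5-C6 with a bond order of 0.36. H5-C5 stands at 36% of its change in bond order, and H5-C6 stands at 35% of its change in bond order. At the transition state, H5-C5 and H5-C6 are about equally far along. The saddle point is early, and the path runs in one stage.

Now the travelling hydrogen. The calculation has H5 with a charge of 0.12 e at the reactant end of the path and H5 with a charge of 0.13 e at the transition state. The carbon it leaves has C5 with a charge of -0.38 e at the reactant end of the path and C5 with a charge of -0.36 e at the transition state. The carbon it is heading for has C6 with a charge of -0.32 e at the reactant end of the path and C6 with a charge of -0.29 e at the transition state.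

Next comes the energy. Here the level is ωB97M-V/def2-TZVP//B3LYP-D3(BJ)/def2-SVP in the gas phase, energies are told in enthalpy and a barrier is measured from the minimum at the reactant end of the path, save where something else is named. Keeping the structures of the saddle point and of the minima on both sides as B3LYP-D3(BJ)/def2-SVP gave them, the barrier in enthalpy above the minimum at the reactant end of the path in the gas phase is 1.3 kcal/mol at B3LYP-D3(BJ)/def2-SVP, 1.4 kcal/mol at B3LYP-D3(BJ)/6-31G(d), 3.3 kcal/mol at B3LYP-D3(BJ)/def2-TZVP, -0.3 kcal/mol at PBE0-D3(BJ)/def2-SVP and 3.9 kcal/mol at ωB97M-V/def2-TZVP.

Does a continuum solvent model move the climb? The barrier, counted from the reactant at its lowest located minimum, moves by 0.9 kcal/mol on the way from the gas phase into the SMD (solvation model based on density) continuum model of acetonitrile, at B3LYP-D3(BJ)/def2-SVP, in electronic energy: the two values count as about the same.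

The step ends at a reaction energy of -24.1 kcal/mol in enthalpy between the minima at the two ends of the path at ωB97M-V/def2-TZVP//B3LYP-D3(BJ)/def2-SVP in the gas phase.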